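The question is how high the barrier of the step `COC(=O)c1ccc([C:3](=[CH2:9])[CH2:7][Se@:8](C)=[O:1])cc1>>COC(=O)c1ccc([C:3]([CH2:9][O:1][Se:8]C)=[CH2:7])cc1` is, and what its value depends on.

C3 carries the aryl ring with its para ester group. It is doubly bonded to the methylene end C9 and singly bonded to C7. C7 is a methylene group bound to Se8, and Se8 carries a methyl group and the oxygen O1. In the product O1 is bound to both C9 and Se8, and C7 is the methylene end of the double bond on C3. The bond C9-O1 forms, C7-Se8 breaks, C3-C7 rises to a double bond, C9-C3 drops to a single bond and Se8-O1 drops to a single bond. The reacting atoms form a ring of five atoms at the transition state.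

The step drawn here, read from left to right, is a [2,3]-sigmatropic rearrangement of an allylic sulfoxide or selenoxide (the Mislow-Evans type).

From the structures one would expect the weak C7-Se8 bond and the weak, polarized Se8-O1 double bond to lower the barrier. The forecaster reasoned that selenium should readily accept the partial positive character at C7. The forecaster concluded that the strong new carbon-oxygen bond should also make the step exothermic.

The setting, unless another is named: electronic energy, ωB97M-V/def2-TZVP//B3LYP-D3(BJ)/def2-SVP, the gas phase, with a barrier measured from the reactant at its lowest located minimum. The calculation arrives at a 16.8 kcal/mol barrier at ωB97M-V/def2-TZVP//B3LYP-D3(BJ)/def2-SVP in the gas phase, in electronic energy, above the reactant at its lowest located minimum. The blind forecast of 14.0 kcal/mol for the barrier in electronic energy above the reactant at its lowest located minimum at ωB97M-V/def2-TZVP//B3LYP-D3(BJ)/def2-SVP in the gas phase proved 2.8 kcal/mol too low.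

The path also has a minimum at its reactant end, and this is a starting point of its own. The same saddle point then has a 16.2 kcal/mol barrier at ωB97M-V/def2-TZVP//B3LYP-D3(BJ)/def2-SVP in the gas phase, in electronic energy, above the minimum at the reactant end of the path.

Now the level of theory, on the same geometries. With the saddle point and the minima on both sides kept as optimised at B3LYP-D3(BJ)/def2-SVP, the barrier in electronic energy above the reactant at its lowest located minimum in the gas phase comes to 8.8 kcal/mol at B3LYP-D3(BJ)/def2-SVP, 9.5 kcal/mol at B3LYP-D3(BJ)/6-31G(d), 11.3 kcal/mol at PBE0-D3(BJ)/def2-SVP, 14.9 kcal/mol at ωB97X-D/def2-SVP and 16.8 kcal/mol at ωB97M-V/def2-TZVP. Start with a change of basis set: set against B3LYP-D3(BJ)/def2-SVP, B3LYP-D3(BJ)/6-31G(d)//B3LYP-D3(BJ)/def2-SVP moves the barrier, counted from the reactant at its lowest located minimum, by 0.7 kcal/mol: the two values count as about the same; both barriers are in electronic energy in the gas phase. Next comes a change of functional on the same basis set: set against B3LYP-D3(BJ)/def2-SVP, PBE0-D3(BJ)/def2-SVP//B3LYP-D3(BJ)/def2-SVP raises the barrier, counted from the reactant at its lowest located minimum, by 2.5 kcal/mol; both barriers are in electronic energy in the gas phase. A third functional on that basis set completes the comparison: set against B3LYP-D3(BJ)/def2-SVP, ωB97X-D/def2-SVP//B3LYP-D3(BJ)/def2-SVP raises the barrier, counted from the reactant at its lowest located minimum, by 6.1 kcal/mol; both barriers are in electronic energy in the gas phase.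

Continuum solvent comes last. One solvent under two models gives this pair: the barrier, counted from the reactant at its lowest located minimum, rises by 1.5 kcal/mol on the way from the gas phase into a conductor-like polarizable continuum model of toluene, at B3LYP-D3(BJ)/def2-SVP, in electronic energy, and the barrier, counted from the reactant at its lowest located minimum, rises by 1.1 kcal/mol on the way from the gas phase into the SMD (solvation model based on density) continuum model of toluene, at B3LYP-D3(BJ)/def2-SVP, in electronic energy. The second solvent is treated in the same two ways: the barrier, counted from the reactant at its lowest located minimum, rises by 2.6 kcal/mol on the way from the gas phase into a conductor-like polarizable continuum model of acetonitrile, at B3LYP-D3(BJ)/def2-SVP, in electronic energy, and the barrier, counted from the reactant at its lowest located minimum, rises by 2.1 kcal/mol on the way from the gas phase into the SMD (solvation model based on density) continuum model of acetonitrile, at B3LYP-D3(BJ)/def2-SVP, in electronic energy.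

Where does the step lead? The step has a -14.2 kcal/mol reaction energy at ωB97M-V/def2-TZVP//B3LYP-D3(BJ)/def2-SVP in the gas phase, in electronic energy, between the reactant and the product, each at its lowest located minimum. The blind forecast of -8.0 kcal/mol for the reaction energy in electronic energy between the reactant and the product, each at its lowest located minimum at ωB97M-V/def2-TZVP//B3LYP-D3(BJ)/def2-SVP in the gas phase proved 6.2 kcal/mol too high. The path has a -14.9 kcal/mol reaction energy at ωB97M-V/def2-TZVP//B3LYP-D3(BJ)/def2-SVP in the gas phase, in electronic energy, between the minima at the two ends of the path. The same path also has a -19.2 kcal/mol reaction energy at B3LYP-D3(BJ)/def2-SVP in the gas phase, in electronic energy, between the minima at the two ends of the path.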